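`O([CH2:8][C:9]([N:6]1[CH2:11][CH2:3][CH:7]([CH2:4][CH2:10]1)[c:5]1c(-c2ccncc2)c(-c2ccc(Cl)cc2)n[nH:1]1)=[O:2])C`

An amide on N6 and a pyrazole on C7 sit at opposite ends of the moving ring in this molecule: `O([CH2:8][C:9]([N:6]1[CH2:11][CH2:3][CH:7]([CH2:4][CH2:10]1)[c:5]1c(-c2ccncc2)c(-c2ccc(Cl)cc2)n[nH:1]1)=[O:2])C`

The amide arm runs from N6 to C9, which holds the carbonyl oxygen O2 and then C8, and C8 ends in a methoxy group. The pyrazole joins the ring through C5; its next carbon bears a pyridine ring, the carbon after that bears a chlorophenyl ring, and the nitrogen bonded to C5 holds the hydrogen H1. What happens here is a piperidine ring leaving its chair. Between N6 and C7 the ring runs through C10 and C4 along this edge and through C11 and C3 along the other, and these carbons carry hydrogens alone. The neural network potential OrbMol v2 yielded both geometries and energies.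

The drawing leaves several things open. Where does the pyrazole stand on the ring at the outset, and is that the better chair? What shape does the ring reach, and how deep is the pucker? Do H1 and O2 find each other across the ring? Does N6 keep its geometry, and does the amide hold its shape at the top of the climb? What does the step cost?

In the chair, C5 on C7 is axial. Whether this chair is the lower of the two was not computed. The ring sets out as a chair and finishes as a twist-boat. The total pucker of the ring moves from 0.55 Å through 0.58 Å in the transition state to 0.78 Å. The contact H1···O2 goes from 5.5 Å in the chair to 3.6 Å in the transition structure and to 2.3 Å in the twist-boat.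

The potential aims to copy ωB97M-V in def2-TZVPD.

In the chair the sum of the three bond angles at N6 is about 360°, at the transition state 360°, in the twist-boat about 355°. At the transition state the twist about C9-N6 (zero when flat) comes to about 5°.

The zero is the starting form, with gas-phase electronic energy, unless noted. The step takes a climb of 6.0 kcal/mol in electronic energy to the saddle point. The path was followed from a single initial conformer. Thermal terms give 6.1 kcal/mol as the free energy of activation at 298 K (low modes treated after Grimme). The same profile gives 7.1 kcal/mol in electronic energy for the reverse step. The end lies 1.1 kcal/mol below the start in electronic energy. In free energy at 298 K, the end minus the start is -0.3 kcal/mol. The inverted chair lies beyond this step and was not calculated.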